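`C[C:9]([CH3:8])=[CH:4][CH-:1][N+:3]#[C:6]C#N>>C[C:9](=[CH2:8])/[CH:4]=[CH:1]\[N:3]=[CH:6]\C#N`

`C[C:9]([CH3:8])=[CH:4][CH-:1][N+:3]#[C:6]c1c(F)c(F)c(F)c(F)c1F>>C[C:9](=[CH2:8])/[CH:4]=[CH:1]\[N:3]=[CH:6]\c1c(F)c(F)c(F)c(F)c1F`

The pair shown is made of two reactions of a single class: each time, from left to right as drawn, a [1,6] shift of hydrogen from a methyl group, cis to the dipole on the far carbon of the vinyl group, to the nitrile carbon of a C-vinyl nitrile ylide, giving a 2-azatriene.

One group changes between the two structures: the cyano member has a cyano group on C6, the pentafluorophenyl member a pentafluorophenyl ring on C6. The bond changes are common to both members, so I note them once. On the left-hand side of each reaction stands the nitrile ylide: C1 carries the formal negative charge, N3 the formal positive charge, and N3 is triply bonded to C6. C1 is joined to C4, C4 is double-bonded to C9, and C9 bears two methyl groups, one of them being C8 with H8 on it. On the right-hand side stands an open chain with no formal charges, with C8 as a methylene end. H8-C6 forms and H8-C8 breaks. C8-C9 rises to a double bond, C4-C1 rises to a double bond, and C9-C4 drops to a single bond. The carbon-nitrogen triple bond of the ylide stands as a double bond on the right-hand side. The changed group sits directly on C6 on both sides, so it is on an atom whose bonds change. On the left-hand side C6 carries the group and N3; on the right-hand side it carries the group, N3 and H8. On both sides the group stands at the opposite end of the chain from C8.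

Gas phase and electronic energy are common to the four reaction energies; which member has the lower, that is the more negative, reaction energy is said only for differences above 1.0 kcal/mol; both reaction energies are defined alike: the difference between the reactant and the product, each at its lowest located minimum, with the left-hand side subtracted; at neither level is a structure relaxed again: reactants and products stand as optimised at B3LYP-D3(BJ)/def2-SVP.

The cyano member's reaction energy at B3LYP-D3(BJ)/def2-SVP amounts to -21.4 kcal/mol, the pentafluorophenyl member's to -23.6 kcal/mol, so that the pentafluorophenyl member lies 2.2 kcal/mol lower.

Taken at ωB97M-V/def2-TZVP, the reaction energy is -24.8 kcal/mol in the cyano member's case and -25.8 kcal/mol in the pentafluorophenyl member's; with a difference of 1.0 kcal/mol no lower member is named.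

The difference, the pentafluorophenyl member's reaction energy less the cyano member's, is what a formal exchange would cost or give: the pentafluorophenyl member's reaction forwards together with the cyano member's backwards.

Putting ωB97M-V/def2-TZVP in place of B3LYP-D3(BJ)/def2-SVP shifts the cyano member's reaction energy by -3.4 kcal/mol and the pentafluorophenyl member's by -2.2 kcal/mol; with its sign, the difference is -2.2 kcal/mol before and -1.0 kcal/mol after the change, 1.2 kcal/mol apart.

In this class, where 123 pairs of 113 reactions are counted, a reaction energy shifts by 3.7 kcal/mol in the median, a difference by 0.7 kcal/mol (sizes only); eight in ten differences change by 1.2 kcal/mol at most; ranking is possible at B3LYP-D3(BJ)/def2-SVP for 88 pairs: at ωB97M-V/def2-TZVP the ranking comes out the same in 69, opposite in none, too close to call in 19; this pair is one of the pairs counted for the class.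

Given a further pair from this class, carry the difference at B3LYP-D3(BJ)/def2-SVP over unchanged; eight times out of ten the difference at ωB97M-V/def2-TZVP lies within 1.2 kcal/mol of that; the lower member stays the lower in 69 of 88 pairs that can be ranked; one reaction energy alone shifts by 3.7 kcal/mol in the median, at least double the 0.7 kcal/mol of a difference; what is measured is the change of level, not the error of either level.

Held against that rule, this pair's difference changes by 1.2 kcal/mol, within the rule's 1.2 kcal/mol; and a ranking is possible at B3LYP-D3(BJ)/def2-SVP (the pentafluorophenyl member lower) but not at ωB97M-V/def2-TZVP.

How often such an estimate holds was counted on some computed cases of the class; for further cases it may hold less often.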